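Question: for the loss of dihydrogen from `CC#C[C@@H](C)O` to give `C=C=C1O[C@@H]1C`, which bonds change, how does the transition state look, and how high is the barrier?

Begin with the groups around the reacting atoms, shown in `C[C@H]([C:1]#[C:5][CH3:3])[OH:9]>>C[C@@H]1[C:1](=[C:5]=[CH2:3])[O:9]1.[H][H]`. C1 and C5 are the two carbons of a triple bond. C5 bears the methyl carbon C3, and H3 is one of the hydrogens on C3. C1 is attached to a stereocentre that carries a methyl group and the hydroxyl group, whose atoms are O9 and H9. In the product O9 is bonded to C1 as well, so a three-membered ring of two carbons and one oxygen is drawn there, and the chain from C1 over C5 to C3 is drawn with two cumulated double bonds. The bookkeeping is this: H3-H9 forms and C1-O9 forms, while C3-H3 breaks and O9-H9 breaks. C3-C5 rises to a double bond, and C5-C1 is drawn double in the product. At the transition state the reacting atoms form a ring of six atoms.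

What would one expect from the structures alone? The forecaster reasoned that the product ring should lie high in energy and that the barrier should exceed that gap. It reasoned that the linear chain would have to bend at C1 and C5 for the two hydrogens to meet, and that the change of four bonds at once should add to the cost. The forecaster expected both bonds to hydrogen to be stretched at the saddle point. It thought that H3 would have the greater distance to cover, so C3-H3 should be the more broken of the two, and that O9-H9 should stay partly intact.

The data set of Grambow, Pattanaik and Green reports no path followed down from this saddle point; it checked that the motion of the imaginary mode fits the bonds that change. The saddle point and the energies at B97-D3/def2-mSVP are the set's: electronic energies with zero-point energy in the gas phase, each side as the set optimised it, the molecules of a side together as one complex. Ours, at B3LYP-D3(BJ)/def2-SVP on the set's geometries, are the bond orders (Wiberg, IAO basis), the IAO charges and any energy named at that level.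

The optimised saddle point has lengths of 0.85 Å for H3-H9 and 2.14 Å for C1-O9 and 1.79 Å for C3-H3 and 1.54 Å for O9-H9 at the transition state. For reference, the two bonds to hydrogen show a C3-H3 distance of 1.10 Å in the reactant and an O9-H9 distance of 0.98 Å. On the carbon-hydrogen length, the blind forecast of 1.70 Å for C3-H3 at the transition state is 0.09 Å shorter than the calculated value and counts as a hit. The forecast of 1.30 Å for O9-H9 is 0.24 Å shorter than the calculated value.

How far has each bond come? C3-H3 stands at 75% of its change in bond order, and O9-H9 stands at 68% of its change in bond order. Between these two bonds to hydrogen: the blind forecast that C3-H3 would be further along than O9-H9 at the transition state has the numbers leaning in its favour: they put C3-H3 ahead, though not by enough on every measure for a firm call. The ring closure is a different matter: C1-O9 stands at 31% of its change in bond order at the transition state, and H3-H9 is further along than C1-O9 at the transition state. As for the place of the transition state between the two sides, the saddle point is central.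

Now the energies. The calculation finds an 82.0 kcal/mol barrier above the reactant. Regarding this height, the blind forecast of 97.0 kcal/mol for the barrier lies 15.0 kcal/mol over the calculated value. The two sides compare with a reaction energy of 34.6 kcal/mol. For the back reaction there remains a reverse barrier of 47.4 kcal/mol above the products' complex.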